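`C[C@:7]1(c2ccncc2)[CH:1]=[CH:9][CH2:5][S:6]1(=O)=O>>C/[C:7](c1ccncc1)=[CH:1]\[CH:9]=[CH2:5].O=[S:6]=O`

`CC(C)C[C@@:7]1(C)[CH:1]=[CH:9][CH2:5][S:6]1(=O)=O>>CC(C)C/[C:7](C)=[CH:1]/[CH:9]=[CH2:5].O=[S:6]=O`

Taken from left to right as drawn, the one reaction is a cheletropic loss of sulfur dioxide from a 3-sulfolene to a diene and so is the other.

Both reactions start from the same skeleton: a five-membered ring of C7, C1, C9, C5 and S6, with a double bond between C1 and C9, two oxygen atoms on S6 and a methyl group on C7. In the 4-pyridyl member and in the isobutyl member alike, one molecule stands on the left-hand side and two stand on the right-hand side: an open-chain diene and sulfur dioxide. The same bonds change in both. Two bonds break, C7-S6 and C5-S6, and the ring is gone. C7-C1 and C9-C5 are single bonds on the left-hand side, and each rises to a double bond on the right-hand side. C1-C9 drops to a single bond. The one group that is changed is the other substituent on C7: a 4-pyridyl ring in the 4-pyridyl member, an isobutyl chain in the isobutyl member. On the left-hand side this group stands directly on C7, an atom of the breaking bond C7-S6. On the right-hand side it stands directly on C7 as well, a terminal carbon of the diene.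

The same structures, those optimised at B3LYP-D3(BJ)/def2-SVP, are used at both levels; a reaction energy is, for both members, the difference between the separate, relaxed molecules of the two sides, left-hand side subtracted from right-hand side; the four reaction energies are electronic energies, computed for the gas phase; two reaction energies within 1.0 kcal/mol of each other are too close to call; otherwise the more negative one is named as the lower. At M06-2X/def2-TZVP, 12.3 kcal/mol is computed as the reaction energy of the 4-pyridyl member, 15.4 kcal/mol as that of the isobutyl member; the 4-pyridyl member's reaction energy is the lower of the two, by 3.1 kcal/mol. At ωB97M-V/def2-TZVP the reaction energy of the 4-pyridyl member is 13.6 kcal/mol and that of the isobutyl member 15.9 kcal/mol: a difference of 2.3 kcal/mol, and the 4-pyridyl member lies lower. The difference, the isobutyl member's reaction energy less the 4-pyridyl member's, is what a formal exchange would cost or give: the isobutyl member's reaction forwards together with the 4-pyridyl member's backwards. The 4-pyridyl member's reaction energy shifts by +1.3 kcal/mol between M06-2X/def2-TZVP and ωB97M-V/def2-TZVP; the isobutyl member's shifts by +0.5 kcal/mol: the difference goes from +3.1 kcal/mol to +2.3 kcal/mol, a change of 0.8 kcal/mol. In this class, where 397 pairs of 293 reactions are counted, a reaction energy shifts by 0.9 kcal/mol in the median, a difference by 0.2 kcal/mol (sizes only); eight in ten differences change by 0.5 kcal/mol at most; a lower member can be named at M06-2X/def2-TZVP in 300 pairs: at ωB97M-V/def2-TZVP the same member is lower in 285, the other in none, and the call is too close in 15; this pair was itself counted. If the pair is a new one of this class, the difference at ωB97M-V/def2-TZVP can be put equal to the one at M06-2X/def2-TZVP, a rule that is off by 0.5 kcal/mol or less eight times out of ten; of the 300 ranked pairs the ranking survives in 285; one reaction energy alone shifts by 0.9 kcal/mol in the median, at least double the 0.2 kcal/mol of a difference; the counts compare one setting with the other and give no verdict on either level. For this pair the rule is off by 0.8 kcal/mol, a miss outside the 0.5 kcal/mol that covers eight pairs in ten; and the 4-pyridyl member keeps the lower reaction energy from M06-2X/def2-TZVP to ωB97M-V/def2-TZVP.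

How often such an estimate holds was counted on some computed cases of the class; for further cases it may hold less often.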